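Four bonds are at stake, and you can name them by their labels in `CC(=O)[C@:1]1(C(F)(F)F)[CH2:7][C:5](=O)[O:2]1>>CC(=O)[C:1](C(F)(F)F)=[CH2:7].O=[C:5]=[O:2]`: C7-C5, C1-O2, C7-C1 and O2-C5.

The step drawn here, read from left to right, is a loss of carbon dioxide from a beta-lactone ([2+2] cycloreversion to an alkene).

Start on the left. What is the reactant? It is a four-membered ring built from C1, C7, C5 and O2. C1 is the ring carbon with no hydrogen: besides C7 and O2 it carries an acetyl group and a trifluoromethyl group, and it is drawn as a stereocentre with a defined configuration. C7 is a methylene group, joined by single bonds to C1 and C5. C5 is the carbonyl carbon of the ring: it has a double bond to an oxygen outside the ring and single bonds to C7 and O2. O2 is the ring oxygen, joined by single bonds to C5 and C1.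

Now, what has to happen to that ring? C7-C5 breaks, and C1-O2 breaks. Look at where these two sit: they share no atom and stand on opposite sides of the ring. What about the other two ring bonds? C7-C1 rises to a double bond, and O2-C5 rises to a double bond. The acetyl and trifluoromethyl groups stay attached to C1 as drawn, and no bond within them changes.

What is new on the right? You now have two molecules in place of one. In the alkene `[CH2:7]=[C:1](C(C)=O)C(F)(F)F`, C1 has a double bond to the methylene end C7 and is a stereocentre no longer. In carbon dioxide, `O=[C:5]=[O:2]`, C5 has double bonds to both of its oxygens, and O2 is one of them.

In this class one molecule passes through the saddle point; level, geometries and harmonic frequencies: B3LYP-D3(BJ)/def2-SVP; an ideal gas, 298.15 K, 1 atm; barriers count from the reactant at its lowest located minimum. Added here are the changes in zero-point energy and thermal enthalpy and the entropy term, which is minus the temperature times the change in entropy. In electronic energy 41.6 kcal/mol, in free energy 39.4 kcal/mol: this reaction's correction comes to -2.2 kcal/mol. The entropy term alone comes to -0.3 kcal/mol: a single molecule keeps its translation and nearly all its rotation on the way to the saddle point. 170 reactions of the class are counted: their median correction is -2.9 kcal/mol, and four of five run from -3.4 kcal/mol to -2.3 kcal/mol; here it lies over that range. Among these reactions a correction of -2.9 kcal/mol brought the electronic barrier to the one in free energy, within a margin of 0.6 kcal/mol, in at least four cases in five. Here: 41.6 kcal/mol less 2.9 kcal/mol leaves 38.7 kcal/mol, against 39.4 kcal/mol computed: 0.7 kcal/mol apart, outside the margin.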